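`O=c1o[cH:6][cH:4][c:7](C(F)(F)F)[cH:1]1.FC(F)(F)[C:9]#[CH:2]>>O=C1O[C@H:6]2[CH:4]=[C:7](C(F)(F)F)[C@@H:1]1[C:9](C(F)(F)F)=[CH:2]2`

`O=c1o[cH:6][cH:4][c:7](C(F)(F)F)[cH:1]1.[CH:9]#[CH:2]>>O=C1O[C@@H:6]2[CH:4]=[C:7](C(F)(F)F)[C@H:1]1[CH:9]=[CH:2]2`

The two reactions shown share their class: either one, taken from left to right as drawn, is a Diels-Alder reaction of a 2-pyrone with an alkyne.

The same pyrone ring stands on the left-hand side of both reactions. In it the ring oxygen is bonded to C6, C6 to C4, C4 to C7, C7 to C1, and C1 to the carbonyl carbon, which closes the ring at the ring oxygen; C7 bears a trifluoromethyl group. Beside the pyrone stands an alkyne with the triple bond C9-C2, and C2 bears a hydrogen atom. The right-hand side of each reaction is one bicyclic lactone with C1 and C6 as its bridgeheads. Three bridges join them: the carbonyl carbon with the ring oxygen, C7-C4, and C9-C2. Two new bonds stand there, C1-C9 and C6-C2, and no bond of the left-hand side is gone. C7-C4 rises to a double bond, while C1-C7 and C4-C6 each drop to a single bond. C9-C2, triple on the left-hand side, is double on the right-hand side. The one group that is changed sits on C9: a trifluoromethyl group in the trifluoromethyl member, a hydrogen atom in the hydrogen member. On the left-hand side this group is on an atom of the triple bond. On the right-hand side it is on an atom of the new bond C1-C9, and next to C2, an atom of the new bond C6-C2.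

Gas phase and electronic energy are common to the four reaction energies; reactants and products keep the structures optimised at B3LYP-D3(BJ)/def2-SVP, at whichever level their energy is computed; reaction energies are ranked with their signs, the more negative being the lower, and not ranked at 1.0 kcal/mol or less apart; one definition serves both members: right-hand side less left-hand side, taken between the separate, relaxed molecules of the two sides. At B3LYP-D3(BJ)/def2-SVP the reaction energy of the trifluoromethyl member is -45.4 kcal/mol and that of the hydrogen member -40.4 kcal/mol; the difference comes to 5.0 kcal/mol, and the lower value belongs to the trifluoromethyl member. The trifluoromethyl member's reaction energy at B3LYP-D3(BJ)/def2-TZVP amounts to -37.6 kcal/mol, the hydrogen member's to -33.9 kcal/mol; the difference comes to 3.7 kcal/mol, and the lower value belongs to the trifluoromethyl member. The hydrogen member's reaction energy less the trifluoromethyl member's equals the energy of an exchange on paper, in which the hydrogen member's reaction runs forwards and the trifluoromethyl member's backwards. Between B3LYP-D3(BJ)/def2-SVP and B3LYP-D3(BJ)/def2-TZVP the shifts in reaction energy are +7.8 kcal/mol for the trifluoromethyl member, +6.5 kcal/mol for the hydrogen member; the difference between the two changes by 1.3 kcal/mol, from +5.0 kcal/mol to +3.7 kcal/mol. For 533 pairs from 315 reactions of the class, one reaction energy shifts by 7.0 kcal/mol and a pair's difference by 0.5 kcal/mol (median sizes); in eight pairs out of ten the difference changes by 1.0 kcal/mol at most; a lower member can be named at B3LYP-D3(BJ)/def2-SVP in 414 pairs: at B3LYP-D3(BJ)/def2-TZVP the same member is lower in 377, the other in none, and the call is too close in 37; this pair is part of that count. In the case of one more pair from this class, carry the difference at B3LYP-D3(BJ)/def2-SVP over unchanged; eight times out of ten the difference at B3LYP-D3(BJ)/def2-TZVP lies within 1.0 kcal/mol of that; the ranking is kept in 377 of 414 ranked pairs; the 0.5 kcal/mol of a difference compares with 7.0 kcal/mol for a reaction energy on its own: at least double; agreement between the two settings is counted; the accuracy of either level is a separate matter. This pair: a change of 1.3 kcal/mol in the difference, outside the 1.0 kcal/mol that covers eight pairs in ten; the ranking is the same both times: the trifluoromethyl member lies lower at B3LYP-D3(BJ)/def2-SVP and at B3LYP-D3(BJ)/def2-TZVP.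

How often such an estimate holds was counted on some computed cases of the class; for further cases it may hold less often.

The reaction energies are better taken from ωB97M-V/def2-TZVP, which on the same geometries gives -46.7 kcal/mol for the trifluoromethyl member and -41.7 kcal/mol for the hydrogen member.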